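Study notes on this one, starting with the groups at the reacting atoms in `CC(=O)[N-:4][N+:7](C)=[CH2:5].C1CC1[CH:2]=[CH2:6]>>CC(=O)[N:4]1[N:7](C)[CH2:5][C@@H:2](C2CC2)[CH2:6]1`. N4 carries an acetyl group and a formal negative charge. Its neighbour N7 carries a methyl group and a formal positive charge, and N7 is double-bonded to C5, a bare methylene end. On the alkene, C2 bears one hydrogen and the cyclopropyl group, a three-membered ring attached directly to the reacting carbon, while C6 is the other bare methylene end. The step drawn here, read from left to right, is a 1,3-dipolar cycloaddition of an azomethine imine to an alkene.

Two bonds form: C5-C2 joins the methylene carbon of the azomethine imine to the substituted alkene carbon, and N4-C6 joins the acetyl-bearing nitrogen to the methylene end of the alkene. C5-N7 drops to a single bond. C2-C6 drops to a single bond. New in the product is a five-membered ring containing both nitrogens, with neither formal charge left on N4 or N7. C2 is now a stereocentre as drawn, and C5 and C6 are ring methylene groups.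

In this class two molecules meet at the saddle point; level, geometries and harmonic frequencies: B3LYP-D3(BJ)/def2-SVP, gas phase; both barriers count from the separated molecules. The zero-point energy is the vibrational energy left at absolute zero; the saddle point's share less the starting point's is added to the electronic barrier. With zero-point energy the barrier of this step reads 8.4 kcal/mol, in electronic energy 6.9 kcal/mol: they differ by the correction, +1.5 kcal/mol. 101 steps of the class are counted: their median correction is +1.5 kcal/mol, and four of five run from +1.2 kcal/mol to +1.7 kcal/mol; this step's correction lies inside that range. On a further step of the class add 1.5 kcal/mol to the electronic barrier and keep a margin of 0.3 kcal/mol: that held in at least four of five counted steps. Checked on this step itself: 8.4 kcal/mol from the rule, 8.4 kcal/mol from the calculation, a distance of 0.0 kcal/mol, inside the margin.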